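The question is which bonds change in the step `[N-:7]=[N+:6]=[O:8].COC(=O)[C:9](CO)=[CH2:5]>>COC(=O)[C@@:9]1(CO)[N:7]=[N:6][O:8][CH2:5]1` and how high its barrier is.

Two bonds form, O8-C5 and N7-C9. Nothing breaks outright: O8-N6 drops to a single bond and C5-C9 drops to a single bond, while N7-N6 is drawn as a double bond on both sides of the arrow. The partner `[N-:7]=[N+:6]=[O:8]` is a chain of three atoms. N6 stands at its centre and carries the formal positive charge, N7 at one end carries the formal negative charge, and O8 at the other end is drawn neutral. The partner `[CH2:5]=[C:9](CO)C(=O)OC` is an alkene whose double bond joins the methylene end C5 to C9, and C9 carries the ester group and the hydroxymethyl group. The two ends of the chain therefore meet the two ends of the double bond: O8 goes to C5 and N7 goes to C9.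

Atom by atom, the drawings read as follows. O8 has N6 as its one neighbour in the chain, and N6 and C5 as neighbours in the product. N7 has N6 in the chain, and N6 and C9 in the product. C9 has three neighbours in the alkene and four in the product, and the ester group and the hydroxymethyl group stay on it. The product `COC(=O)[C@:9]1(CO)[CH2:5][O:8][N:6]=[N:7]1` holds a five-membered ring that runs from C9 through N7, N6, O8 and C5 back to C9, and it is drawn with no formal charges. C9 is its stereocentre.

Both new bonds belong to the same step. At the transition state the reacting atoms form a ring of five atoms, and the ester carbonyl group is s-trans to the reacting C5-C9 double bond. How high is the barrier to that saddle point?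

Energies are electronic, at B3LYP-D3(BJ)/def2-SVP; the barrier is counted from the complex of the two partners; each number in a solvent rests on single points at the gas-phase geometries and is set against the gas phase; 0.5 kcal/mol or less counts as about the same. For this step the calculation finds a barrier of 27.6 kcal/mol in the gas phase. For acetonitrile, the conductor-like model raises the barrier by 0.2 kcal/mol; SMD lowers it by 0.5 kcal/mol: both count as about the same as in the gas phase. For toluene, the conductor-like model raises the barrier by 0.1 kcal/mol; SMD lowers it by 0.3 kcal/mol: both count as about the same as in the gas phase. In the conductor-like model the barrier comes out about the same in acetonitrile and in toluene: 0.1 kcal/mol apart. Charges are IAO charges. The labelled atoms are N7, N6 and O8 of the chain and C5 and C9 of the alkene; at them O8-C5 and N7-C9 form, O8-N6 and C5-C9 drop to a single bond, and N7-N6 stands double as drawn on both sides. At the transition state the labelled atoms bear 0.30 e less charge, signs aside, than at the reactant end of the path. Of every 100 steps computed alike whose labelled atoms bear over 0.10 e less charge, signs aside, at the transition state, acetonitrile in the conductor-like model lowers the barrier in 30, leaves it about the same in 35 and raises it in 35: this step is one of the 35 with about the same barrier; in SMD acetonitrile leaves this step's barrier about the same.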